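`C[C:7](C)=[S+:4][O-:9].FC(F)(F)[C:3]#[C:8]C(F)(F)F>>C[C:7]1(C)[S:4][O:9][C:8](C(F)(F)F)=[C:3]1C(F)(F)F`

`COC[C:7](COC)=[S+:4][O-:9].FC(F)(F)[C:3]#[C:8]C(F)(F)F>>COC[C:7]1(COC)[S:4][O:9][C:8](C(F)(F)F)=[C:3]1C(F)(F)F`

One class holds both reactions shown: taken from left to right as drawn, either one is a 1,3-dipolar cycloaddition of a sulfine (a thiocarbonyl oxide) to an alkyne.

Both reactions share the same alkyne, whose carbon atoms C3 and C8 each bear a trifluoromethyl group, and the same reacting unit of the sulfine: C7 doubly bonded to S4, and S4 singly bonded to O9. In the methyl member, the left-hand side holds the alkyne and a sulfine with two methyl groups on C7, and the right-hand side is one cyclic molecule. In the methoxymethyl member, the left-hand side holds the alkyne and a sulfine with two methoxymethyl groups on C7, and the right-hand side is again one cyclic molecule. In both reactions, C7-C3 and O9-C8 are new bonds on the right-hand side, and they close a five-membered ring of C7, S4, O9, C8 and C3. No pair of atoms bonded on the left-hand side has come apart on the right-hand side. C7-S4 drops to a single bond. C3-C8 is a triple bond on the left-hand side and a double bond on the right-hand side. The formal positive charge on S4 and the formal negative charge on O9 are absent on the right-hand side. The changed group stands on C7, an atom whose bonds change, on each side of both reactions: methyl in the one member, methoxymethyl in the other. In the methoxymethyl group, a methylene carbon stands between C7 and the oxygen atom.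

The level B3LYP-D3(BJ)/def2-SVP and electronic energy are common to the four reaction energies; right-hand side less left-hand side, taken between the separate, relaxed molecules of the two sides: that is either member's reaction energy; reaction energies are ranked with their signs, the more negative being the lower, and not ranked at 1.0 kcal/mol or less apart; the structures of reactants and products were optimised once, in the gas phase, and both media use them.

The methyl member's reaction energy in the gas phase amounts to -65.9 kcal/mol, the methoxymethyl member's to -72.9 kcal/mol; the methoxymethyl member's reaction energy is the lower of the two, by 7.0 kcal/mol.

In a conductor-like polarizable continuum model of toluene, -64.0 kcal/mol is computed as the reaction energy of the methyl member, -71.2 kcal/mol as that of the methoxymethyl member, so that the methoxymethyl member lies 7.2 kcal/mol lower.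

Run the methoxymethyl member's reaction forwards and the methyl member's backwards, on paper: the energy of that exchange is the methoxymethyl member's reaction energy less the methyl member's.

The step from the gas phase to the conductor-like model of toluene changes the reaction energy of the methyl member by +1.9 kcal/mol and that of the methoxymethyl member by +1.7 kcal/mol; the difference reads -7.0 kcal/mol in the gas phase and -7.2 kcal/mol in the conductor-like model of toluene and so changes by 0.2 kcal/mol.

Within the class (566 counted pairs from 461 reactions), a reaction energy shifts by 2.5 kcal/mol in the median, a difference by 0.3 kcal/mol (sizes only); eight in ten differences change by 0.5 kcal/mol at most; of 435 pairs with a lower member in the gas phase, that member is still the lower in the conductor-like model of toluene in 422, the other one in none, and the call is too close in 13; this pair is part of that count.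

In the case of one more pair from this class, no correction is applied: the difference in the gas phase is taken over in the conductor-like model of toluene, and eight times out of ten that misses by 0.5 kcal/mol or less; the ranking is kept in 422 of 435 ranked pairs; one reaction energy alone shifts by 2.5 kcal/mol in the median, at least double the 0.3 kcal/mol of a difference; the 0.5 kcal/mol reflects how the differences scatter, not how accurate the continuum model is.

This pair: a change of 0.2 kcal/mol in the difference, within the 0.5 kcal/mol that covers eight pairs in ten; in the gas phase as in the conductor-like model of toluene, the lower reaction energy belongs to the methoxymethyl member.

How often such an estimate holds was counted on some computed cases of the class; for further cases it may hold less often.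

The def2-SVP basis is too small for the bonds of oxidised sulfur. B3LYP-D3(BJ)/def2-SVP puts the gas-phase reaction energies too low: on the same geometries ωB97M-V/def2-TZVP gives -54.4 kcal/mol for the methyl member and -60.9 kcal/mol for the methoxymethyl member.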